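`C[C:5](=[C:2]=N)[NH:9]O.O=[C:1]=[NH:8]`

Start with the drawing and look at what sits on the reacting atoms: a methyl group and N9 on C5, a hydroxyl group and H9 on N9, and an imino nitrogen on C2: `C[C:5](=[C:2]=N)[NH:9]O.O=[C:1]=[NH:8]>>[H]/N=[C:2]([C:1](=O)[NH2:8])/[C:5](C)=[N:9]/O`. A carbon-carbon bond forms, a hydrogen-nitrogen bond forms, a hydrogen-nitrogen bond breaks, a carbon-nitrogen single bond becomes a double bond, a carbon-carbon double bond becomes a single bond and a carbon-nitrogen double bond becomes a single bond: this step and the other members of its class, steps that start from two molecules, taken from a public data set and computed anew, share this pattern of bonds. Membership goes by the changing bonds and by which of them share an atom, not by what else the molecules bear; the largest member has 10 non-hydrogen atoms.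

What are the two molecules? The first is a ketenimine, and you can see C2 doubly bonded on both sides, to C5 and to its imino nitrogen. The second is isocyanic acid, with C1 doubly bonded to oxygen and to N8, and with one hydrogen on N8. Which bonds change? C1-C2 forms, and this new bond joins the two molecules. H9 changes partner: N9-H9 breaks and N8-H9 forms. In the first molecule, C2-C5 drops to a single bond and C5-N9 rises to a double bond. In the second, C1-N8 drops to a single bond. At the saddle point the reacting atoms C1, C2, C5, N9, H9 and N8 form a ring of six atoms. And what is new in the product? C2 now bears the amide carbon C1, whose nitrogen N8 carries the former H9, and C5 and N9 make up an oxime.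

Both barriers are electronic energies in the gas phase, counted from the separated molecules, on geometries from B3LYP-D3(BJ)/def2-SVP. This step's barrier reads 17.9 kcal/mol at M06-2X/def2-TZVP and 17.5 kcal/mol at ωB97M-V/def2-TZVP, a move by -0.4 kcal/mol. Eight of ten of the 34 steps of its class computed alike show a move between 0.0 kcal/mol and +1.7 kcal/mol, with a median of +1.0 kcal/mol: this step lies under the lower end of that span. For a next step of this class computed alike, add the class's median to its barrier at M06-2X/def2-TZVP and allow 1.0 kcal/mol either way for the barrier at ωB97M-V/def2-TZVP: the sum lay that near in eight of ten or more of the steps counted. With nothing added this step's barriers at M06-2X/def2-TZVP and at ωB97M-V/def2-TZVP lie 0.4 kcal/mol apart; with the median added the sum reads 18.9 kcal/mol and misses by 1.4 kcal/mol: outside the allowance; for this one step adding the median widens the miss. The 34 steps counted include this step.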